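The bonds to be made and broken come first: which are they in `C[S:1][O:9][CH2:5][C:8]#[C:6]c1cc(F)cc(F)c1>>C[S@@:1](=[O:9])[C:6](c1cc(F)cc(F)c1)=[C:8]=[CH2:5]`? C6-S1 forms and C5-O9 breaks.

The step drawn here, read from left to right, is a [2,3]-sigmatropic rearrangement of a propargylic sulfenate to an allenyl sulfoxide.

What is the molecule on the left? `C[S:1][O:9][CH2:5][C:8]#[C:6]c1cc(F)cc(F)c1` is an open chain. A methyl group stands on S1, S1 is singly bonded to O9, and O9 is attached to the methylene carbon C5. C5 is attached to C8, and C8 is triply bonded to C6. C6 carries a phenyl ring with two fluorine atoms, each meta to C6.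

What is the molecule on the right? In `[CH2:5]=[C:8]=[C:6](c1cc(F)cc(F)c1)[S@@:1](C)=[O:9]`, C6, C8 and C5 make up the allene, with C5 as its methylene end. S1 bears the methyl group, O9 and C6, and it is drawn as a stereocentre.

What becomes of the other bonds along the chain? O9-S1 rises to a double bond. C8-C5 rises to a double bond. C6-C8 is drawn triple on the left and double on the right.

Which atoms make up the ring at the transition state? S1, O9, C5, C8 and C6 form a ring of five atoms.

Both levels are run on one set of geometries, from B3LYP-D3(BJ)/def2-SVP; electronic energies in the gas phase are used throughout; reaction energies are differences between the reactant and the product, each at its lowest located minimum.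

The reaction energy of this step is 0.6 kcal/mol at M06-2X/def2-TZVP, -2.8 kcal/mol at ωB97M-V/def2-TZVP: a shift of -3.4 kcal/mol; so the reaction energy changes sign with the level.

For this class (138 counted steps), the median shift is -2.6 kcal/mol, with eight of ten between -3.4 kcal/mol and -1.9 kcal/mol; among those counted, this step lies at the lower end of that span.

On a further step of the class, the reaction energy at ωB97M-V/def2-TZVP is estimated as the one at M06-2X/def2-TZVP less 2.6 kcal/mol; 0.8 kcal/mol is the margin, that span's farthest reach from its median; what the margin covers is the shift's spread among the counted steps, not the error of either level.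

Applied to this step, the rule turns 0.6 kcal/mol into -2.0 kcal/mol (less 2.6 kcal/mol); the calculation at ωB97M-V/def2-TZVP has -2.8 kcal/mol; the two values lie 0.8 kcal/mol apart, inside the margin; the rule aside, 3.4 kcal/mol separates the value at M06-2X/def2-TZVP from the value at ωB97M-V/def2-TZVP.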